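Which bonds change when `CC[N-]/[N+](C)=N/C` meets `C#CCl`, and what margin belongs on the barrier of a step like this one?

Start from the groups on the drawing: `CC[N-:2]/[N+:9](C)=[N:8]/C.Cl[C:1]#[CH:7]>>CC[N:2]1[N:9](C)[N:8](C)[CH:7]=[C:1]1Cl`. N2 carries the negative formal charge and an ethyl group, N9 carries the positive formal charge and a methyl group, and N8, joined to N9 by a double bond, carries a second methyl group. On the other molecule, a terminal alkyne, C1 bears the chlorine and C7 bears a hydrogen. The step drawn here, read from left to right, is a 1,3-dipolar cycloaddition of an azimine to an alkyne. The two ends of the nitrogen chain, N2 and N8, are the atoms that meet the alkyne. Two bonds form: N8-C7 joins the nitrogen with the methyl group to the carbon with the hydrogen, and N2-C1 joins the nitrogen with the ethyl group to the carbon with the chlorine. N8-N9 drops to a single bond. C7-C1, drawn triple in the alkyne, is drawn double in the product. The product is a neutral ring of five atoms, N2, N9, N8, C7 and C1, in which the formal charges of N2 and N9 are gone.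

Barriers are told in electronic energy, at B3LYP-D3(BJ)/def2-SVP; as its zero a barrier has the separated molecules; a solvent model enters by single points alone, on the geometries optimised in the gas phase. This step's barrier stands at 13.0 kcal/mol in the gas phase and at 15.2 kcal/mol in a conductor-like polarizable continuum model of acetonitrile; that makes a shift of +2.2 kcal/mol. Among the steps counted for the class, 406 in all, the shift of the barrier has +3.6 kcal/mol as its median and +1.4 kcal/mol to +5.9 kcal/mol as the span of eight in ten; this step belongs to those counted and lies within that span. As for a further step of this class, the estimate of the barrier in the conductor-like model of acetonitrile is the value in the gas phase plus 3.6 kcal/mol, plus or minus 2.3 kcal/mol, the span's greatest distance from the median; what the margin covers is the shift's spread among the counted steps, not a model's error; the margin of this class is larger than half of its median shift (2.3 kcal/mol against 3.6 kcal/mol): in eight of ten counted steps the barrier shifts the same way, by +1.4 kcal/mol at one end and +5.9 kcal/mol at the other. Taking this step as the case, 13.0 kcal/mol plus 3.6 kcal/mol is 16.6 kcal/mol; computed in the conductor-like model of acetonitrile, the barrier is 15.2 kcal/mol, and that leaves 1.4 kcal/mol, inside the margin; the barrier in the gas phase, left as it is, lies 2.2 kcal/mol from the value computed in the conductor-like model of acetonitrile.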